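Before any number, what do the drawings themselves settle? The reaction is `CS(=O)(=O)[N:8]=[N+:4]=[N-:1].CC(C)O[CH:9]=[CH2:5]>>CC(C)O[C@H:9]1[N:1]=[N:4][N:8](S(C)(=O)=O)[CH2:5]1`. On the left, N8 carries the methylsulfonyl group, N4 stands in the middle of the chain of three nitrogens with a formal positive charge, and N1 at the far end bears a formal negative charge. In the alkene, C9 carries the oxygen of the isopropoxy group and C5 is a bare methylene end.

The step drawn here, read from left to right, is a 1,3-dipolar cycloaddition of an azide to an alkene.

Which bonds have to change? Two bonds form, N8-C5 and N1-C9, and the product has a ring of five atoms, with the methylsulfonyl group on N8 and the isopropoxy group on C9. C5-C9 drops to a single bond, and so does N8-N4. The saddle point and the minima on both sides were optimised at B3LYP-D3(BJ)/def2-SVP, and at the saddle point the reacting atoms form a ring of five atoms. Every other level here is a single point on those geometries.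

How high is the barrier? And how much of any answer belongs to the level that produced it? Unless something else is named, an energy here is an electronic energy at B3LYP-D3(BJ)/def2-SVP in the gas phase and a barrier is counted from the separated molecules. To begin with, the calculation yields a 14.6 kcal/mol barrier at B3LYP-D3(BJ)/def2-SVP in the gas phase, in electronic energy, above the separated molecules. Yet a barrier is always a barrier at some level, so what do other levels make of the same structures? The first single point brings a 22.0 kcal/mol barrier at B3LYP/6-31G(d)//B3LYP-D3(BJ)/def2-SVP in the gas phase, in electronic energy, above the separated molecules. The second brings a 20.0 kcal/mol barrier at B3LYP-D3(BJ)/def2-TZVP//B3LYP-D3(BJ)/def2-SVP in the gas phase, in electronic energy, above the separated molecules.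

What of the product side, which a barrier leaves open? The optimised structures themselves come with a -25.8 kcal/mol reaction energy at B3LYP-D3(BJ)/def2-SVP in the gas phase, in electronic energy, between the separate, relaxed molecules of the two sides. The first single point assigns a -21.8 kcal/mol reaction energy at B3LYP/6-31G(d)//B3LYP-D3(BJ)/def2-SVP in the gas phase, in electronic energy, between the separate, relaxed molecules of the two sides. The second assigns a -18.8 kcal/mol reaction energy at B3LYP-D3(BJ)/def2-TZVP//B3LYP-D3(BJ)/def2-SVP in the gas phase, in electronic energy, between the separate, relaxed molecules of the two sides.

A sceptic still wants the distance from the geometry's own level stated outright, one level at a time. How large is it for the barrier of this one saddle point? In electronic energy in the gas phase, the change from B3LYP-D3(BJ)/def2-SVP to B3LYP/6-31G(d)//B3LYP-D3(BJ)/def2-SVP raises the barrier, counted from the separated molecules, by 7.4 kcal/mol. For the second single point, in electronic energy in the gas phase, the change from B3LYP-D3(BJ)/def2-SVP to B3LYP-D3(BJ)/def2-TZVP//B3LYP-D3(BJ)/def2-SVP raises the barrier, counted from the separated molecules, by 5.4 kcal/mol.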